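Look at the left side of `C=[C:3]([O:4]C)/[CH:8]=[C:5](\C)O>>C=[C:3]=[CH:8][C@@:5](C)(O)[O:4]C`: C3 carries a methylene end and, through O4, a methoxy group; next to it stands C8 with its one hydrogen; and C5, double-bonded to C8, carries a methyl group and a hydroxyl group. What has moved on the right side? The methoxy group now stands on C5, and C3 has double bonds to both its carbon neighbours. So C5-O4 forms and C3-O4 breaks, while C5-C8 drops to a single bond and C3-C8 rises to a double bond. You can count the atoms involved yourself: at the saddle point, the reacting atoms C3, O4, C5 and C8 form a ring of four atoms.

The saddle point and the minima on both sides of it were optimised at B3LYP-D3(BJ)/def2-SVP, in the gas phase. Every other level you meet today is a single point on those geometries. So what is open? How high is the barrier at the geometry's own level, what do the other levels give for this same saddle point, and how far apart do their numbers lie?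

One convention for all that comes: barriers are counted from the minimum at the reactant end of the path; unless something else is named they are given in electronic energy, in the gas phase, at B3LYP-D3(BJ)/def2-SVP. Start at the geometry's own level, where the calculation gives a 64.5 kcal/mol barrier in electronic energy above the minimum at the reactant end of the path at B3LYP-D3(BJ)/def2-SVP in the gas phase. What about the first single point? There you read a 64.9 kcal/mol barrier in electronic energy above the minimum at the reactant end of the path at B3LYP/def2-SVP//B3LYP-D3(BJ)/def2-SVP in the gas phase. And the second? For that one you have a 66.0 kcal/mol barrier in electronic energy above the minimum at the reactant end of the path at M06-2X/def2-TZVP//B3LYP-D3(BJ)/def2-SVP in the gas phase.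

Now turn from the saddle point to the two ends of the path, the structure with the methoxy group on C3 and the one with it on C5. For this pair, the geometry's own level has a reaction energy in electronic energy between the minima at the two ends of the path at B3LYP-D3(BJ)/def2-SVP in the gas phase that comes to 16.1 kcal/mol. The first single point brings a reaction energy in electronic energy between the minima at the two ends of the path at B3LYP/def2-SVP//B3LYP-D3(BJ)/def2-SVP in the gas phase that comes to 15.8 kcal/mol. The second brings a reaction energy in electronic energy between the minima at the two ends of the path at M06-2X/def2-TZVP//B3LYP-D3(BJ)/def2-SVP in the gas phase that comes to 12.4 kcal/mol.

Back to the barrier, and this time you set each level against the geometry's own. What does the dispersion term do? At B3LYP-D3(BJ)/def2-SVP, in electronic energy, the D3(BJ) dispersion term moves the barrier, counted from the minimum at the reactant end of the path, by 0.4 kcal/mol, which counts as about the same. And the other single point? Going from B3LYP-D3(BJ)/def2-SVP to M06-2X/def2-TZVP//B3LYP-D3(BJ)/def2-SVP, in electronic energy in the gas phase, raises the barrier, counted from the minimum at the reactant end of the path, by 1.4 kcal/mol.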